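Student: If I take this one step, how far does its barrier differ from one level of theory to the next?

Tutor: Begin with the ring of five reacting atoms at the saddle point, and read its members off the reaction as drawn: `[N-:4]=[N+:2]=[O:3].COC(=O)c1ccc([C:6]#[C:1]C)cc1>>COC(=O)c1ccc(-[c:6]2[n:4][n:2][o:3][c:1]2C)cc1`. Those members are O3, N2 and N4 from the small molecule, and C1 and C6 from the alkyne. In the small molecule, O3 is bonded to N2 and N2 to N4, with the formal positive charge on N2 and the formal negative charge on N4. In the other partner, C1 and C6 are joined by a triple bond. C1 carries the methyl group, and C6 carries the benzene ring with the ester group at its opposite corner. As drawn, from left to right, this step is a 1,3-dipolar cycloaddition of nitrous oxide to an alkyne.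

Two bonds form: O3-C1 is one new bond, and N4-C6 is the other. The drawn product keeps the methyl group on C1 and the benzene ring on C6, and it has no formal charges.

The saddle point and the minima on both sides were optimised at B3LYP-D3(BJ)/def2-SVP. Every other level takes those structures as they stand and supplies a single-point energy, with no new optimisation. That leaves three open questions. What barrier does each level give for this one saddle point? What reaction energy does each level give? And how far does each of those barriers lie from the barrier at the geometry's own level?

Before any energy, a word on the convention: unless something else is named, an energy here is an electronic energy at B3LYP-D3(BJ)/def2-SVP in the gas phase and a barrier is counted from the separated molecules. The geometry's own level gives a barrier of 25.0 kcal/mol at B3LYP-D3(BJ)/def2-SVP in the gas phase, in electronic energy, above the separated molecules. Now take the two levels that share one basis set. The first of this pair gives a barrier of 28.4 kcal/mol at B3LYP/6-31G(d)//B3LYP-D3(BJ)/def2-SVP in the gas phase, in electronic energy, above the separated molecules. The second brings a barrier of 28.7 kcal/mol at M06-2X/6-31G(d)//B3LYP-D3(BJ)/def2-SVP in the gas phase, in electronic energy, above the separated molecules. Two levels remain, and they share another basis set. One of them yields a barrier of 30.1 kcal/mol at ωB97M-V/def2-TZVP//B3LYP-D3(BJ)/def2-SVP in the gas phase, in electronic energy, above the separated molecules. The other yields a barrier of 33.4 kcal/mol at ωB97X-D/def2-TZVP//B3LYP-D3(BJ)/def2-SVP in the gas phase, in electronic energy, above the separated molecules.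

Now turn to the two ends of the path, in the same order of levels. The geometry's own level has a -44.0 kcal/mol reaction energy at B3LYP-D3(BJ)/def2-SVP in the gas phase, in electronic energy, between the separate, relaxed molecules of the two sides. Next stands a -42.4 kcal/mol reaction energy at B3LYP/6-31G(d)//B3LYP-D3(BJ)/def2-SVP in the gas phase, in electronic energy, between the separate, relaxed molecules of the two sides. Its partner on that basis set has a -50.5 kcal/mol reaction energy at M06-2X/6-31G(d)//B3LYP-D3(BJ)/def2-SVP in the gas phase, in electronic energy, between the separate, relaxed molecules of the two sides. The pair on the other basis set opens with a -45.3 kcal/mol reaction energy at ωB97M-V/def2-TZVP//B3LYP-D3(BJ)/def2-SVP in the gas phase, in electronic energy, between the separate, relaxed molecules of the two sides. That pair closes with a -42.2 kcal/mol reaction energy at ωB97X-D/def2-TZVP//B3LYP-D3(BJ)/def2-SVP in the gas phase, in electronic energy, between the separate, relaxed molecules of the two sides.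

That brings us back to your question, level by level, in the same order. How far does each barrier lie from the one at the geometry's own level? Start with the first single point: from B3LYP-D3(BJ)/def2-SVP to B3LYP/6-31G(d)//B3LYP-D3(BJ)/def2-SVP the barrier, counted from the separated molecules, rises by 3.4 kcal/mol; both barriers are in electronic energy in the gas phase. For the second, from B3LYP-D3(BJ)/def2-SVP to M06-2X/6-31G(d)//B3LYP-D3(BJ)/def2-SVP the barrier, counted from the separated molecules, rises by 3.7 kcal/mol; both barriers are in electronic energy in the gas phase. For the third, from B3LYP-D3(BJ)/def2-SVP to ωB97M-V/def2-TZVP//B3LYP-D3(BJ)/def2-SVP the barrier, counted from the separated molecules, rises by 5.1 kcal/mol; both barriers are in electronic energy in the gas phase. And for the remaining level, from B3LYP-D3(BJ)/def2-SVP to ωB97X-D/def2-TZVP//B3LYP-D3(BJ)/def2-SVP the barrier, counted from the separated molecules, rises by 8.4 kcal/mol; both barriers are in electronic energy in the gas phase.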